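I have this step, `C=[C:8](O)[C:9](=[O:7])[CH:1]=[C:6](N)N>>C=[C:8](O)[C:6](N)(N)[CH:1]=[C:9]=[O:7]`: how high is its barrier, and where on the path does its transition state lie?

Let us begin with what the drawing itself tells you, before any energy comes in. On the left, C8 carries a hydroxyl group and a methylene end, and it is bonded to the carbonyl carbon C9, whose oxygen is O7. Next to C9 stands C1, a carbon with one hydrogen, and C1 is joined by a double bond to C6. C6 carries two amino groups. On the right, the hydroxyl-bearing carbon C8 is bonded to C6, beside the two amino groups, and C9 has double bonds to both C1 and O7, which makes it part of a ketene. Compare the two sides atom by atom and the changes can be read straight off. C8-C6 forms and C9-C8 breaks, so one bond forms and one breaks. C9-C1 rises to a double bond and C6-C1 drops to a single bond. C8 has changed its neighbour, and it keeps its hydroxyl group and its methylene end.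

Before any calculation, what might one make of this? Here is how a forecaster argued from the structures alone. The forecaster reasoned that the two amino groups would feed electron density through C6 and C1 into the carbonyl. It reasoned that the enol hydroxyl on C8 would add further conjugation. The forecaster expected that delocalization to be largely thrown away on the way to the ketene, with C6 ending up saturated. It concluded that the step should be strongly uphill. The forecaster inferred a late transition state with C9-C8 nearly severed and C8-C6 substantially made. The forecaster expected the lost conjugation to decide the height of the barrier, and it guessed a figure for it. The forecaster mistook C6 for the most electron-rich site because of its two amino groups, which in fact enrich C1 and O7 and leave C6 electron-poor. It expected C8-C6 to begin forming while C9-C8 was still mostly intact, and it expected the old bond to lengthen sharply from then on. It pictured both events as one continuous passage over a single saddle, with the path running in one stage.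

Now let us walk along the path in the calculation. What follows is electronic energy at B3LYP-D3(BJ)/def2-SVP in the gas phase wherever nothing else is named, with each barrier counted from the minimum at the reactant end of the path. By bond order is meant the Wiberg bond order in the IAO basis. Keep your eye on C8-C6 and C9-C8, and read them at a point on the climb. At 26% of the stretch of the path in which the bonds change the electronic energy at B3LYP-D3(BJ)/def2-SVP in the gas phase is 56.8 kcal/mol above the minimum at the reactant end of the path, with C8-C6 at 2.25 Å (bond order 0.12), C9-C8 at 1.77 Å (0.72).

How high does the climb go? The calculation gives a barrier in electronic energy above the minimum at the reactant end of the path at B3LYP-D3(BJ)/def2-SVP in the gas phase that comes to 68.6 kcal/mol. Beside it stands a barrier in electronic energy above the minimum at the reactant end of the path at ωB97M-V/def2-TZVP//B3LYP-D3(BJ)/def2-SVP in the gas phase that comes to 68.1 kcal/mol. The blind forecast of 50.0 kcal/mol for the barrier in electronic energy above the minimum at the reactant end of the path at B3LYP-D3(BJ)/def2-SVP in the gas phase came out 18.6 kcal/mol too low.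

Where does the transition state lie? The transition state comes at 53% of the stretch of the path in which the bonds change. As for its character, the blind forecast that the transition state would be late does not hold: judged by how far the bond changes have come, the transition state is central.

And the sequence of the two bonds? The forecast that C8-C6 would change before C9-C8 along the path has the numbers leaning against it: the bond orders put the breaking of C9-C8 ahead, though the lead is not wide enough on every measure for a firm call. The forecast that the path would run in one stage holds: the path has a single stage.

Now read the same two bonds at the saddle point, and compare them with what you saw on the climb. At 53% of the stretch of the path in which the bonds change the electronic energy at B3LYP-D3(BJ)/def2-SVP in the gas phase is 68.6 kcal/mol above the minimum at the reactant end of the path, with C8-C6 at 2.02 Å (bond order 0.43), C9-C8 at 2.01 Å (0.38). The point at 53% of that stretch is not the path's end: its energy stands 36.4 kcal/mol above the minimum at the product end of the path. The step as a whole has a 32.2 kcal/mol reaction energy in electronic energy between the minima at the two ends of the path at B3LYP-D3(BJ)/def2-SVP in the gas phase.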